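Both partners can be read directly from the drawing. One partner, `[CH:1]#[N+:3][CH2-:4]`, has two carbon termini on either side of N3, which carries the formal positive charge. C1 bears one hydrogen and is triply bonded to N3, while C4 is a methylene end with the formal negative charge. The other partner, `CCC[C:5]1=[CH:8]CCC1`, is a ring of five carbon atoms holding one double bond. C5, at one end of that double bond, carries the propyl group and a ring methylene, so it has no hydrogen. C8, at the other end, carries one hydrogen and a ring methylene.

The two termini can meet the two alkene carbons in two ways. On path 1, `[CH:1]#[N+:3][CH2-:4].CCC[C:5]1=[CH:8]CCC1>>CCC[C@:5]12CCC[C@H:8]1[CH2:4][N:3]=[CH:1]2`, C1-C5 forms and C4-C8 forms. On path 2, `[CH:1]#[N+:3][CH2-:4].CCC[C:5]1=[CH:8]CCC1>>CCC[C@:5]12CCC[C@H:8]1[CH:1]=[N:3][CH2:4]2`, C1-C8 forms and C4-C5 forms. On either path the double bond C5-C8 drops to a single bond, and C5 ends up with four carbon neighbours. The drawn products are `CCC[C@@:5]12[CH:1]=[N:3][CH2:4][C@@H:8]1CCC2` and `CCC[C@:5]12CCC[C@H:8]1[CH:1]=[N:3][CH2:4]2`. The new carbon-nitrogen double bond lies beside C5 on path 1 and beside C8 on path 2.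

The forecaster reasoned that the frontier orbital of this nitrile ylide would be concentrated on the methylene end C4, which is probably mistaken, as the ylide's highest filled orbital is usually taken to be largest on C1. It reasoned that the empty orbital of the alkene would be polarized toward C8, which is probably also mistaken, as that orbital usually leans, if anything, toward the more substituted carbon, here C5. The forecaster expected that C4 would therefore pair with C8, the pairing of path 1. The forecaster argued that the slender carbon C1 would tolerate the substituted C5 well. It argued that on path 2 the methylene end would have to approach C5 past the propyl chain at a cost in distortion energy. The forecaster judged that the two effects would reinforce each other. The forecaster expected that path 1 would have the lower barrier.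

The setting, unless another is named: electronic energy, ωB97M-V/def2-TZVP//B3LYP-D3(BJ)/def2-SVP, the gas phase, with a barrier measured from the separated molecules. On the two barriers: the blind forecast that path 1 would have the lower barrier does not hold: the barrier in electronic energy above the separated molecules at ωB97M-V/def2-TZVP//B3LYP-D3(BJ)/def2-SVP in the gas phase on path 1, 10.0 kcal/mol, and that on path 2, 10.4 kcal/mol, are about the same.

By bond order is meant the Wiberg bond order in the IAO basis, at B3LYP-D3(BJ)/def2-SVP. The saddle points can now be followed one at a time. At the saddle point of path 1 the two new bonds can be set against each other, and C1-C5 at the transition state of path 1, 2.43 Å, and C4-C8, 2.44 Å, are about the same. At the transition state of path 1, C4-C8 and C1-C5 are about equally far along. On path 2 the termini are paired the other way, and C4-C5 at the transition state of path 2, 2.46 Å, is longer than C1-C8, 2.41 Å. At the transition state of path 2, C1-C8 and C4-C5 are about equally far along.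

Setting the two barriers against each other, the barrier in electronic energy above the separated molecules at ωB97M-V/def2-TZVP//B3LYP-D3(BJ)/def2-SVP in the gas phase of path 2 and that of path 1 lie 0.4 kcal/mol apart, which counts as about the same. Path 1 and path 2 lie too close to name a winner.

The saddle points can also be compared as wholes. Along the reaction coordinate, the transition state is early in both paths. The two paths are about the same in the mean share of their change in bond order that the two forming bonds have made and the synchronicity, all at the transition state. At the product side, the reaction energy in electronic energy between the separate, relaxed molecules of the two sides at ωB97M-V/def2-TZVP//B3LYP-D3(BJ)/def2-SVP in the gas phase on path 1, -76.1 kcal/mol, and that on path 2, -75.7 kcal/mol, are about the same. For a second reading of the barriers, the barrier in electronic energy above the separated molecules at B3LYP-D3(BJ)/def2-SVP in the gas phase on path 1, 7.3 kcal/mol, and that on path 2, 7.5 kcal/mol, are about the same.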